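`O=c1o[cH:4][cH:6][cH:9][c:8]1C(F)(F)F.O=[N+]([O-])c1ccc([C:3]#[CH:7])cc1>>O=C1O[C@H:4]2[CH:6]=[CH:9][C@:8]1(C(F)(F)F)[C:3](c1ccc([N+](=O)[O-])cc1)=[CH:7]2`

`O=c1o[cH:4][cH:6][cH:9][c:8]1C(F)(F)F.[CH:3]#[CH:7]>>O=C1O[C@H:4]2[CH:6]=[CH:9][C@:8]1(C(F)(F)F)[CH:3]=[CH:7]2`

Taken from left to right as drawn, each of the two reactions is a Diels-Alder reaction of a 2-pyrone with an alkyne.

One group separates the two reactions: on the alkyne carbon C3, the 4-nitrophenyl member carries a 4-nitrophenyl ring where the hydrogen member carries a hydrogen atom. On the left-hand side of each reaction stand two separate molecules. One is the pyrone, a six-membered ring of five carbons and one oxygen, with a trifluoromethyl group on C8; C8 is bonded to the carbonyl carbon, and C4 to the ring oxygen. The other is the alkyne, with its triple bond C3-C7. On the right-hand side stands a single bicyclic molecule. C8-C3 and C4-C7 are the two new bonds, and they join the ends of the alkyne to C8 and C4, which lie opposite each other in the pyrone ring. Three two-atom bridges link C4 and C8 on this side: the ring oxygen with the carbonyl carbon, C6 with C9, and C7 with C3. No connection between two atoms is gone; C8-C9 and C6-C4 each drop to a single bond, C9-C6 rises to a double bond, and C3-C7, triple on the left, is double on the right. The changed group sits directly on C3, an atom whose bonds change, on both sides of the reaction. In the 4-nitrophenyl member, the nitro group stands at the ring position opposite the attachment to C3.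

Both reaction energies are defined alike: the difference between the separate, relaxed molecules of the two sides, with the left-hand side subtracted; gas phase and electronic energy are common to the four reaction energies; reactants and products keep the structures optimised at B3LYP-D3(BJ)/def2-SVP, at whichever level their energy is computed; which member has the lower, that is the more negative, reaction energy is said only for differences above 1.0 kcal/mol.

The 4-nitrophenyl member has a reaction energy of -30.6 kcal/mol at M06-2X/def2-TZVP, the hydrogen member one of -36.8 kcal/mol: a difference of 6.2 kcal/mol, and the hydrogen member lies lower.

The 4-nitrophenyl member's reaction energy at ωB97M-V/def2-TZVP amounts to -36.2 kcal/mol, the hydrogen member's to -40.6 kcal/mol; the difference comes to 4.4 kcal/mol, and the lower value belongs to the hydrogen member.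

Run the hydrogen member's reaction forwards and the 4-nitrophenyl member's backwards, on paper: the energy of that exchange is the hydrogen member's reaction energy less the 4-nitrophenyl member's.

The step from M06-2X/def2-TZVP to ωB97M-V/def2-TZVP changes the reaction energy of the 4-nitrophenyl member by -5.6 kcal/mol and that of the hydrogen member by -3.8 kcal/mol; that takes the difference from -6.2 kcal/mol to -4.4 kcal/mol: a change of 1.8 kcal/mol.

In this class, where 550 pairs of 320 reactions are counted, the median sizes are 4.8 kcal/mol for the shift of a reaction energy and 0.5 kcal/mol for the change of a difference; in eight pairs out of ten the change stays at 0.8 kcal/mol or less; of 435 pairs with a lower member at M06-2X/def2-TZVP, that member is still the lower at ωB97M-V/def2-TZVP in 402, the other one in none, and the call is too close in 33; this pair was itself counted for the class.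

In the case of one more pair from this class, no correction is applied: the difference at M06-2X/def2-TZVP is taken over at ωB97M-V/def2-TZVP, and eight times out of ten that misses by 0.8 kcal/mol or less; in 402 of the 435 ranked pairs the lower member stays the same; single reaction energies are shifted at least twice as much, 4.8 kcal/mol against 0.5 kcal/mol in the median; the 0.8 kcal/mol reflects how the differences scatter, not how accurate either level is.

The rule, applied to this pair, misses by 1.8 kcal/mol, outside the 0.8 kcal/mol allowed; at M06-2X/def2-TZVP as at ωB97M-V/def2-TZVP, the lower reaction energy belongs to the hydrogen member.

How often such an estimate holds was counted on some computed cases of the class; for further cases it may hold less often.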